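On seeing `Cn1ncoc1=O` drawn beside `C/N=N/C1OC1=O`, the forecaster thought of a ring contraction, in which the carbonyl carbon would move from one ring atom to another. The drawn structures allow that reading to be checked atom by atom. In the labelled reaction `C[n:1]1[n:8][cH:7]o[c:5]1=O>>C/[N:1]=[N:8]/[CH:7]1O[C:5]1=O`, C5 is the carbonyl carbon of a ring of five atoms, bonded to the methyl-bearing nitrogen N1 and to the ring oxygen. N1-C5 breaks and C5-C7 forms, so a ring of three atoms closes from C5, C7 and the oxygen between them. N1-N8 rises to a double bond, C7-N8 drops to a single bond, and the two nitrogen atoms end up outside the new ring. The four reacting atoms N1, N8, C7 and C5 make up a ring of four in the transition state.

The forecaster reasoned that the reactant would give up the delocalization of the N1 lone pair into the carbonyl group and some cyclic conjugation as well. It reasoned that a carbonyl group inside a three-membered ring with oxygen would be costly, and that the new azo group would repay only part of that cost. The forecaster judged C7 to be a poor partner for attack on C5, and it thought the methyl group would be a spectator. A high barrier was therefore expected. The forecaster argued that a product lying above the reactant should pull the transition state toward the product side. It expected the new bond to be fairly short already, while the breaking bond would be stretched with its two atoms still held close by the ring.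

The geometry comes before the energy. The calculation locates a saddle point with a single imaginary frequency of 716i cm-1, and it gives C5-C7 at 1.85 Å and N1-C5 at 2.06 Å at the transition state. For reference, the calculation gives N1-C5 measuring 1.37 Å at the reactant end of the path and C5-C7 measuring 1.47 Å at the product end of the path. A note on terms is needed at this point: by bond order is meant the Wiberg bond order in the IAO basis, by charge the IAO charge, at B3LYP-D3(BJ)/def2-SVP. The calculation assigns a bond order of 0.38 for C5-C7 at the transition state and a bond order of 0.35 for N1-C5. Expressed as progress, C5-C7 has made 42% of its change in bond order, and N1-C5 has made 72% of its change in bond order. For the pair, on average the two forming and breaking bonds stand at 57% of their change in bond order. On the course of the rearrangement, along the path the bonds change in one stage, and along the path N1-C5 changes before C5-C7. In the two bonds that keep their atoms joined, the calculation finds a bond order of 1.62 for N1-N8 at the transition state and a bond order of 1.30 for C7-N8.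

The energies follow one convention: barriers are counted from the minimum at the reactant end of the path; unless something else is named they are given in electronic energy, in the gas phase, at ωB97M-V/def2-TZVP//B3LYP-D3(BJ)/def2-SVP. The calculation gives a 96.6 kcal/mol barrier in electronic energy above the minimum at the reactant end of the path at ωB97M-V/def2-TZVP//B3LYP-D3(BJ)/def2-SVP in the gas phase. The functionals can be set side by side: on this one geometry the barrier in electronic energy above the minimum at the reactant end of the path in the gas phase comes to 95.8 kcal/mol at B3LYP-D3(BJ)/def2-SVP, 98.5 kcal/mol at M06-2X/def2-TZVP and 96.6 kcal/mol at ωB97M-V/def2-TZVP. Across the whole step the calculation gives a reaction energy of 58.4 kcal/mol in electronic energy between the minima at the two ends of the path at ωB97M-V/def2-TZVP//B3LYP-D3(BJ)/def2-SVP in the gas phase.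

The verdicts can now be taken item by item. For the forming bond, the blind forecast of 1.90 Å for C5-C7 at the transition state came out 0.05 Å too long, which counts as a hit. For the breaking bond, the forecast of 2.05 Å for N1-C5 came out 0.01 Å too short, which counts as a hit. On the position along the path, the blind forecast that the transition state would be late does not hold: this is a central transition state. On the height of the climb, the blind forecast of 52.0 kcal/mol for the barrier in electronic energy above the minimum at the reactant end of the path at ωB97M-V/def2-TZVP//B3LYP-D3(BJ)/def2-SVP in the gas phase came out 44.6 kcal/mol too low.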